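Two bonds have to be made in `CC[N-:6]/[N+:8](C)=[N:9]/C.CS[C:4]#[CH:7]>>CC[N:6]1[N:8](C)[N:9](C)[CH:7]=[C:4]1SC`: N9-C7 and N6-C4. No bond is drawn as breaking. C7-C4 drops from a triple to a double bond, and N9-N8 drops to a single bond. Look at what each partner brings. In `CC[N-:6]/[N+:8](C)=[N:9]/C` the chain of three nitrogens carries an ethyl group on N6 and a methyl group on each of N8 and N9, with a formal minus on N6 and a formal plus on N8. In `[CH:7]#[C:4]SC` the carbon C4 carries the methylthio group and C7 carries the hydrogen. The new ring holds N6, N8, N9, C7 and C4, five atoms in all, and the drawn charges are gone from it.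

The step drawn here, read from left to right, is a 1,3-dipolar cycloaddition of an azimine to an alkyne.

Now for the question a synthetic chemist asks of any such drawing: how high is the barrier? One saddle point can answer that with several correct numbers, so the terms have to be fixed before any number is quoted. Unless something else is named, an energy here is an electronic energy at ωB97M-V/def2-TZVP on geometries from B3LYP-D3(BJ)/def2-SVP in the gas phase, and a barrier is counted from the separated molecules. On those terms, the calculation arrives at a 23.3 kcal/mol barrier in electronic energy above the separated molecules at ωB97M-V/def2-TZVP//B3LYP-D3(BJ)/def2-SVP in the gas phase.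

What happens to that figure when the method changes and the structures stay put? On the geometries optimised at B3LYP-D3(BJ)/def2-SVP, the saddle point's and those of the minima on both sides, the barrier in electronic energy above the separated molecules in the gas phase comes to 18.3 kcal/mol at B3LYP-D3(BJ)/def2-SVP, 21.3 kcal/mol at B3LYP-D3(BJ)/def2-TZVP, 23.3 kcal/mol at M06-2X/def2-TZVP, 19.8 kcal/mol at PBE0-D3(BJ)/def2-TZVP and 23.3 kcal/mol at ωB97M-V/def2-TZVP. The natural reference for each comparison is the method that produced the geometries. Reading across from that reference, going from B3LYP-D3(BJ)/def2-SVP to B3LYP-D3(BJ)/def2-TZVP//B3LYP-D3(BJ)/def2-SVP, in electronic energy in the gas phase, raises the barrier, counted from the separated molecules, by 3.0 kcal/mol. The next comparison runs the same way: going from B3LYP-D3(BJ)/def2-SVP to M06-2X/def2-TZVP//B3LYP-D3(BJ)/def2-SVP, in electronic energy in the gas phase, raises the barrier, counted from the separated molecules, by 5.0 kcal/mol. The remaining one completes the set: going from B3LYP-D3(BJ)/def2-SVP to PBE0-D3(BJ)/def2-TZVP//B3LYP-D3(BJ)/def2-SVP, in electronic energy in the gas phase, raises the barrier, counted from the separated molecules, by 1.5 kcal/mol.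

That leaves the question of where the step leads, once the ring is closed and the product `CCN1C(SC)=CN(C)N1C` is in hand. The step shows a reaction energy of -48.1 kcal/mol in electronic energy between the minima at the two ends of the path at B3LYP-D3(BJ)/def2-SVP in the gas phase. It also shows a reaction energy of -49.5 kcal/mol in electronic energy between the minima at the two ends of the path at ωB97M-V/def2-TZVP//B3LYP-D3(BJ)/def2-SVP in the gas phase.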